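The bonds to sort out can be read off the drawn reaction, `COc1ccc(C(=O)O[C@H]2[C@@H]3C[C@@H]([C@@H]([OH:6])C3)C2(C)C)cc1.CN(C)c1cc[n+:3]([C:2](C)=O)cc1.CC(=O)[O-:4]>>COc1ccc(C(=O)O[C@H]2[C@@H]3C[C@@H]([C@@H]([O:6][C:2](C)=O)C3)C2(C)C)cc1.CC(=O)[OH:4].CN(C)c1cc[n:3]cc1`: O6-C2 and H6-O4 form, while C2-N3 and O6-H6 break.

As drawn, the step is an acyl transfer from an acyl pyridinium ion to an alcohol, with a carboxylate taking the proton.

Look at the reacting atoms one at a time. C2 is the carbonyl carbon of the acetyl group, and it is bonded to N3, the positively charged ring nitrogen of the acetyl dimethylaminopyridinium. The dimethylamino group stands on the ring carbon opposite N3. O6 is the hydroxyl oxygen of the substrate and carries H6. The ring carbon bearing O6 has one hydrogen, and one of its neighbours in the frame is bonded to a carbon with two methyl groups. On the far side of that carbon, the frame carries the methoxybenzoate ester. O4 is an oxygen of the acetate, the partner with the negative charge.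

In the reactant, the two bonds that break appear as C2-N3 measuring 1.44 Å at the path's start and O6-H6 measuring 1.00 Å at the path's start.

One word on terms: Wiberg bond orders were computed with GFN2-xTB.

Now the questions a chemist puts to these structures. At the transition state, what is left of C2-N3, and how much of O6-C2 is there? Where does H6 stand between O6 and O4?

The optimised transition state has 1.96 Å for O6-C2 and 1.19 Å for H6-O4 and 1.52 Å for C2-N3 and 1.23 Å for O6-H6 in the transition state. On the carbon side, the bonding there comes to a bond order of 0.84 for C2-N3 and a bond order of 0.34 for O6-C2. On the hydrogen side, the same structure has a bond order of 0.39 for O6-H6 and a bond order of 0.44 for H6-O4.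

For comparison, the products hold the new bonds, with O6-C2 at 1.36 Å at the path's end and H6-O4 measuring 0.97 Å in the path's last minimum. That side of the drawing has the acetylated substrate, acetic acid and the neutral pyridine.

That leaves the energies.

Both energies and geometries are those of OrbMol v2, which is a neural network potential. The potential imitates ωB97M-V with def2-TZVPD. Electronic energies were corrected by a small network trained on similar steps at the potential's target DFT level.

As for the conventions, gas-phase electronic energy is meant, counted from the path's first minimum; at the reactant end the molecules form one complex.

How high is the step? The calculation puts it at a barrier of 8.5 kcal/mol. The start is one located arrangement of the partners, in one conformer, which need not be the lowest.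

And how do the products compare with the reactants? Here the computed figure is a -16.4 kcal/mol reaction energy, from one end of the path to the other, with the products still together as one complex. Zero-point energy is missing from the electronic energies, while a hydrogen moves in this step. The path ends with the pyridine off the carbon, and a shallow adduct in between cannot be ruled out at the reference level.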